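The forecaster could see the structures, the list of bonds that change, the level and the medium. It could see no number of the calculation. The step as drawn is `CO[C:8]1=[C:6](OC)[C@@H:1](F)[C:3]1=O>>CO[C:8](/[C:6](OC)=[CH:1]/F)=[C:3]=O`.

Start with the left-hand structure. It has a four-membered ring made of C3, C8, C6 and C1. C3 is the carbonyl carbon. C8 and C6 are the two ring alkene carbons, and each carries a methoxy group. C1 is the one saturated ring carbon, and it bears the fluorine and a hydrogen. C3-C1 breaks. The right-hand structure has no ring. C3-C8 rises to a double bond. In the right-hand structure C3 is the central carbon of a ketene. C6-C1 rises to a double bond as well, and C8-C6 drops to a single bond. The fluorine stays on C1.

As drawn, from left to right, this step is an electrocyclic ring opening of a cyclobutenone to a vinylketene.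

The forecaster reasoned that the two methoxy groups should donate into the opening system and help the transition state. In the forecaster's view the fluorine on C1 should turn outward during the opening. Both effects should ease the barrier. The forecaster judged that opening the small ring should roughly pay for making a ketene, so the step should end close to level or mildly uphill. It concluded that the transition state should be central. The forecaster reasoned that the saddle should come with C3-C1 stretched past a normal bond and short of being severed.

Now to the calculation. For all that comes next, the level is ωB97X-D/def2-SVP//B3LYP-D3(BJ)/def2-SVP in the gas phase and the energies are given in electronic energy with zero-point energy, unless something else is named; a barrier is counted from the minimum at the reactant end of the path. The saddle point has a single imaginary frequency of 289i cm-1. Getting there from the ring takes a barrier of 31.7 kcal/mol in electronic energy with zero-point energy above the minimum at the reactant end of the path at ωB97X-D/def2-SVP//B3LYP-D3(BJ)/def2-SVP in the gas phase. The blind forecast of 28.0 kcal/mol for the barrier in electronic energy with zero-point energy above the minimum at the reactant end of the path at ωB97X-D/def2-SVP//B3LYP-D3(BJ)/def2-SVP in the gas phase was 3.7 kcal/mol too low. For the whole step, the calculation has a reaction energy of 23.5 kcal/mol in electronic energy with zero-point energy between the minima at the two ends of the path at ωB97X-D/def2-SVP//B3LYP-D3(BJ)/def2-SVP in the gas phase. At this level the step ends further uphill than the forecaster expected.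

Next comes the ring bond between the carbonyl carbon and the fluorine-bearing carbon. The optimised structures have a C3-C1 distance of 1.56 Å at the reactant end of the path and a C3-C1 distance of 2.25 Å at the transition state. The forecast of 2.15 Å for C3-C1 was 0.10 Å too short, which counts as a hit.

To look at electrons and bonding, the bond orders are of Wiberg's kind, in the IAO basis and the charges are IAO charges, at B3LYP-D3(BJ)/def2-SVP. The two ends of that ring bond come first. The carbonyl carbon appears as C3 with a charge of 0.31 e at the reactant end of the path, then as C3 with a charge of 0.32 e at the transition state. The fluorine-bearing carbon appears as C1 with a charge of 0.13 e at the reactant end of the path, then as C1 with a charge of 0.05 e at the transition state.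

How far have the bonds come at the saddle? The ring bond itself shows a C3-C1 bond order of 0.32, and C3-C1 stands at 69% of its change in bond order. Around the rest of the carbon chain the calculation has a C3-C8 bond order of 1.36, a C6-C1 bond order of 1.33 and a C8-C6 bond order of 1.20. Along the path the bonds change in one stage. The blind forecast that the transition state would be central does not hold: this is a late transition state.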